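Start with the drawing of the propyl member: `CCC[NH2+:6][BH3-:8].COC[CH:1]=[O:7]>>CCC[NH:6][BH2:8].COC[CH2:1][OH:7]`. Now set the cyclopropyl member beside it: `C1CC1[NH2+:6][BH3-:8].COC[CH:1]=[O:7]>>C1CC1[NH:6][BH2:8].COC[CH2:1][OH:7]`. What sits on the reacting atoms? N6 carries H6, B8 and the varied group, B8 carries H8 beside its other hydrogens, and the aldehyde `COC[CH:1]=[O:7]` brings C1 doubly bonded to O7. Which bonds have to change? H6-O7 forms and H8-C1 forms, and H6-N6 breaks and B8-H8 breaks. C1-O7 drops to a single bond. So H6 travels from N6 to O7, and H8 travels from B8 to C1.

What separates the two members? One group: a propyl chain in one, a three-membered ring in the other. That group stands directly on N6, an atom that gives up a hydrogen, and N6 is bonded to B8, the atom that gives up the other one.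

What would you predict from the structures alone? The forecaster thought cyclopropyl somewhat more electron-withdrawing than propyl. It reasoned that H6 should then be slightly more acidic and H8 slightly less hydridic. The forecaster assumed that the proton transfer would be the rate-controlling part, and it expected the added acidity to help a little. The weaker hydride should partly cancel that help, and the forecaster concluded that the two barriers would be about the same.

Unless something else is named, barriers are counted from the separated molecules and given in electronic energy, in the gas phase, at ωB97M-V/def2-TZVP//B3LYP-D3(BJ)/def2-SVP. As to the gap, the blind forecast of 0.4 kcal/mol for the gap between the two barriers in electronic energy above the separated molecules at ωB97M-V/def2-TZVP//B3LYP-D3(BJ)/def2-SVP in the gas phase came out 2.5 kcal/mol too small. The blind forecast that the two barriers would come out about the same does not hold: the barrier in electronic energy above the separated molecules at ωB97M-V/def2-TZVP//B3LYP-D3(BJ)/def2-SVP in the gas phase for the propyl member, 5.1 kcal/mol, is higher than that for the cyclopropyl member, 2.2 kcal/mol. Stated from the propyl side, the barrier in electronic energy above the separated molecules at ωB97M-V/def2-TZVP//B3LYP-D3(BJ)/def2-SVP in the gas phase of the propyl member lies 2.9 kcal/mol above that of the cyclopropyl member.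

Now turn to each transition state. Bond orders are Wiberg bond orders in the IAO basis, at B3LYP-D3(BJ)/def2-SVP. How long are the four bonds in question? The propyl member shows H6-O7 at 1.37 Å and H8-C1 at 1.38 Å and H6-N6 at 1.14 Å and B8-H8 at 1.38 Å at the transition state of the propyl member. The cyclopropyl member shows H6-O7 at 1.41 Å and H8-C1 at 1.39 Å and H6-N6 at 1.13 Å and B8-H8 at 1.36 Å at the transition state of the cyclopropyl member.

The group stands on N6, and H6 is the hydrogen that leaves N6. So where has H6 got to on its way to O7? H6-O7 at the transition state of the cyclopropyl member, 1.41 Å, is longer than that bond at the transition state of the propyl member, 1.37 Å. Within each member, H6-O7 and H6-N6 are about equally far along at the transition state of the propyl member, and H6-O7 and H6-N6 are about equally far along at the transition state of the cyclopropyl member.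

What about H8, on its way from B8 to C1? B8-H8 and H8-C1 are about equally far along at the transition state of the propyl member, and at the transition state of the cyclopropyl member, B8-H8 and H8-C1 are about equally far along. The two members are about the same in the H8-C1 distance, the H6-N6 distance, the B8-H8 distance, the share of its change in bond order that H6-O7 has made, the share of its change in bond order that H8-C1 has made, the share of its change in bond order that H6-N6 has made and the share of its change in bond order that B8-H8 has made, all at the transition state.

Now compare the two hydrogens within each member. At the transition state of the propyl member, H6-O7 is less advanced than H8-C1, and H8-C1 is further along than H6-O7 at the transition state of the cyclopropyl member. Across the two breaking bonds, at the transition state of the propyl member, B8-H8 is further along than H6-N6, and at the transition state of the cyclopropyl member, H6-N6 is less advanced than B8-H8.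

Where on the path does that put the saddle point? The transition state is early in both members. And where does the step end? The reaction energy in electronic energy between the separate, relaxed molecules of the two sides at ωB97M-V/def2-TZVP//B3LYP-D3(BJ)/def2-SVP in the gas phase for the cyclopropyl member, -26.8 kcal/mol, is lower than that for the propyl member, -25.7 kcal/mol. For one last look at the barriers, the barrier in electronic energy above the separated molecules at B3LYP-D3(BJ)/def2-SVP in the gas phase for the cyclopropyl member, -4.2 kcal/mol, is lower than that for the propyl member, -1.7 kcal/mol.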